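`CC[C@@H:9]1[C:2](=O)[C:6](OC)=[C:5]1OC`

C2 carries the carbonyl oxygen and is bonded to C9 and C6. C6 and C5 share the ring double bond, and each of them bears a methoxy group. C9 bears an ethyl group and one hydrogen, and it is also bonded to C5. The reactant is drawn with a four-membered ring, and the product with none. The step as drawn is `CC[C@@H:9]1[C:2](=O)[C:6](OC)=[C:5]1OC>>CC/[CH:9]=[C:5](\OC)[C:6](OC)=[C:2]=O`. Across it, C2-C9 breaks, C2-C6 rises to a double bond, C5-C9 rises to a double bond, and C6-C5 drops to a single bond. The step drawn here, read from left to right, is an electrocyclic ring opening of a cyclobutenone to a vinylketene.

From these structures one would weigh the opening of the ring against the cost of forming a ketene. The forecaster expected the barrier to arise from partial loss of bonding at the transition state balanced against the release of the ring. The forecaster reasoned that this release should roughly compensate the change of a normal ketone into a ketene. It reasoned that a ketene was an intrinsically high-energy species, so the open product should lie above the cyclobutenone. It expected the methoxy group on C6 to be somewhat destabilizing in the ketene. The forecaster concluded that the barrier should be thermally accessible.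

In what follows, energies are given in electronic energy at ωB97M-V/def2-TZVP//B3LYP-D3(BJ)/def2-SVP in the gas phase, unless something else is named, and a barrier is counted from the minimum at the reactant end of the path. For the passage over the transition state, the calculation gives a 31.1 kcal/mol barrier in electronic energy above the minimum at the reactant end of the path at ωB97M-V/def2-TZVP//B3LYP-D3(BJ)/def2-SVP in the gas phase. The blind forecast of 31.0 kcal/mol for the barrier in electronic energy above the minimum at the reactant end of the path at ωB97M-V/def2-TZVP//B3LYP-D3(BJ)/def2-SVP in the gas phase lies 0.1 kcal/mol under the calculated value and counts as a hit.

One correction further, the calculation arrives at a 29.3 kcal/mol barrier in electronic energy with zero-point energy above the minimum at the reactant end of the path at ωB97M-V/def2-TZVP//B3LYP-D3(BJ)/def2-SVP in the gas phase. Beyond it comes a 29.3 kcal/mol barrier in enthalpy above the minimum at the reactant end of the path at ωB97M-V/def2-TZVP//B3LYP-D3(BJ)/def2-SVP in the gas phase. In harmonic form the computed value is a 29.3 kcal/mol barrier in free energy (harmonic, 1 atm) above the minimum at the reactant end of the path at ωB97M-V/def2-TZVP//B3LYP-D3(BJ)/def2-SVP in the gas phase. The free energy of activation is the difference in free energy between the transition state and the reactant minimum, and it is the quantity that transition-state theory ties to a rate constant. Moved to the other standard state, the value appears as a 29.3 kcal/mol barrier in free energy (harmonic, 1 M) above the minimum at the reactant end of the path at ωB97M-V/def2-TZVP//B3LYP-D3(BJ)/def2-SVP in the gas phase. With the low modes treated after Grimme, the entry is a 29.4 kcal/mol barrier in free energy (low modes after Grimme, 1 atm) above the minimum at the reactant end of the path at ωB97M-V/def2-TZVP//B3LYP-D3(BJ)/def2-SVP in the gas phase. The same treatment at the other standard state brings a 29.4 kcal/mol barrier in free energy (low modes after Grimme, 1 M) above the minimum at the reactant end of the path at ωB97M-V/def2-TZVP//B3LYP-D3(BJ)/def2-SVP in the gas phase.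

The end point of the step is the open `CC/C=C(\OC)C(=C=O)OC`, and the first figure for it is an 18.3 kcal/mol reaction energy in electronic energy between the minima at the two ends of the path at B3LYP-D3(BJ)/def2-SVP in the gas phase. Its second figure is a 19.9 kcal/mol reaction energy in electronic energy between the minima at the two ends of the path at ωB97M-V/def2-TZVP//B3LYP-D3(BJ)/def2-SVP in the gas phase. The blind forecast of 7.0 kcal/mol for the reaction energy in electronic energy between the minima at the two ends of the path at ωB97M-V/def2-TZVP//B3LYP-D3(BJ)/def2-SVP in the gas phase lies 12.9 kcal/mol under the calculated value.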